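The forecaster had only the drawn structures, the list of bonds that change, and the method to be used; it had no energy, no distance and no charge from the calculation. What the drawings show is a four-membered ring, `C=[C:1]1[CH-:5][C:2](C)(C)[NH2+:6]1`, built from C1, C5, C2 and N6. C5 carries a formal negative charge and N6 a formal positive one. C2 bears two methyl groups, and C1 carries a methylene group outside the ring. The product is the open-chain amine `C=[C:1]([CH:5]=[C:2](C)C)[NH2:6]`, with no formal charges. To get there, C2-N6 breaks and C2-C5 rises to a double bond, while N6 stays attached to C1 as an amino group.

The forecaster reasoned that the electron pair on C5 would push toward C2 as nitrogen leaves. It expected the opening of the small ring, the cancelling of the separated charges and the new conjugated diene to pull in one direction. The forecaster judged that the step should run steeply to the product side, and it concluded that the transition state should come early. It thought that the two methyl groups on C2 would help nitrogen to depart. From this the forecaster expected a low barrier, and it expected a stretch of the carbon-nitrogen bond that would leave the geometry close to the closed ring.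

Now to what the calculation gives, starting with the geometry. The ring bond to nitrogen shows a C2-N6 distance of 1.56 Å at the reactant end of the path, and the saddle point shows a C2-N6 distance of 1.85 Å at the transition state. For the electronic side, the charges are IAO charges and the bond orders are of Wiberg's kind, in the IAO basis, at B3LYP-D3(BJ)/def2-SVP. The calculation gives a C2-N6 bond order of 0.58 at the transition state, alongside a C2-C5 bond order of 1.19 and a C1-C5 bond order of 1.32. On how far the breaking has gone, C2-N6 has covered 34% of the way to its product bond order. Nitrogen carries -0.22 e on N6 at the reactant end of the path and then -0.34 e on N6 at the transition state. As for the course of events, along the path the bonds change in one stage.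

Next the energies, for which barriers are counted from the minimum at the reactant end of the path; unless something else is named they are given in electronic energy, in the gas phase, at ωB97M-V/def2-TZVP//B3LYP-D3(BJ)/def2-SVP. The calculation gives a barrier of 9.6 kcal/mol in electronic energy above the minimum at the reactant end of the path at ωB97M-V/def2-TZVP//B3LYP-D3(BJ)/def2-SVP in the gas phase. For the whole step it gives a reaction energy of -57.4 kcal/mol in electronic energy between the minima at the two ends of the path at ωB97M-V/def2-TZVP//B3LYP-D3(BJ)/def2-SVP in the gas phase.

That leaves the three guesses, taken one at a time. On the height of the climb, the blind forecast of 6.0 kcal/mol for the barrier in electronic energy above the minimum at the reactant end of the path at ωB97M-V/def2-TZVP//B3LYP-D3(BJ)/def2-SVP in the gas phase came out 3.6 kcal/mol too low. On the breaking bond, the blind forecast of 1.92 Å for C2-N6 at the transition state came out 0.07 Å too long, which counts as a hit. On where the saddle point lies along the path, the blind forecast that the transition state would be early holds: the saddle point is early.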